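`[H]/N=C(C)/[C:3](C)=[N:9]/[H].C[CH2:6][OH:5]`

What barrier does the calculation give for the step below, and what does that say for a next step of its class? A methyl group and a second imine carbon sit on C3, one hydrogen sits on N9, a methyl group and two hydrogens sit on C6, and one hydrogen sits on O5 in the step as drawn, `[H]/N=C(C)/[C:3](C)=[N:9]/[H].C[CH2:6][OH:5]>>[H]/N=C(\C)[C:3](C)([NH:9][CH2:6]C)[OH:5]`. What changes in this step is this: a carbon-nitrogen bond forms, a carbon-oxygen bond forms, a carbon-oxygen bond breaks and a carbon-nitrogen double bond becomes a single bond; the class of this step holds steps that start from two molecules, taken from a public data set and computed anew, that share one pattern of such changes with it. For the class it counts which bonds change and which of them share an atom, nothing else in the molecules; no member has more than 10 non-hydrogen atoms. The left-hand molecule is butane-2,3-diimine, two imine units joined through their carbons, and C3 and N9 belong to one of these units. The neighbouring unit has a methyl group on its carbon and one hydrogen on its nitrogen. The partner is ethanol, in which C6 is the methylene carbon and O5 the hydroxyl oxygen. C6-N9 forms, O5-C3 forms, C6-O5 breaks, and C3-N9 drops to a single bond. At the saddle point the reacting atoms C3, N9, C6 and O5 form a ring of four atoms. New in the product are the ethyl group on N9 and the hydroxyl group on C3. C3 now bears that hydroxyl group, the amino nitrogen N9, its methyl group and the neighbouring imine carbon, and N9 bears the ethyl group and one hydrogen. Both barriers are electronic energies in the gas phase, counted from the separated molecules, on geometries from B3LYP-D3(BJ)/def2-SVP. The barrier of this step: 65.5 kcal/mol at B3LYP-D3(BJ)/def2-SVP; 71.0 kcal/mol at ωB97M-V/def2-TZVP; the move, +5.5 kcal/mol. Over 70 steps of the class, computed alike, that change has a median of +4.3 kcal/mol; its middle eight tenths run from +2.3 kcal/mol to +7.9 kcal/mol: this step lies inside that span. For a next step of this class computed alike, add the class's median to its barrier at B3LYP-D3(BJ)/def2-SVP and allow 3.6 kcal/mol either way for the barrier at ωB97M-V/def2-TZVP: of the steps counted, eight of ten or more bear that out. Taken as it is, this step's barrier at B3LYP-D3(BJ)/def2-SVP misses the one at ωB97M-V/def2-TZVP by 5.5 kcal/mol; the class's median added gives a sum of 69.8 kcal/mol, 1.2 kcal/mol away: within the allowance. The 70 steps counted include this step.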